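The groups on the reacting atoms can be read from the step as drawn: `Clc1cccc([C:1]([C:8]2=[C:4]([CH3:2])CCC2)=[O:7])c1>>Clc1cccc(/[C:1](=[C:8]2\CCC[C:4]2=[CH2:2])[OH:7])c1`. As drawn, from left to right, this step is a [1,5] sigmatropic shift of hydrogen from a methyl group, cis to the carbonyl group, to the oxygen of an enone or enal, giving a dienol. The reactant is an aryl ketone whose carbonyl carbon C1 bears O7, a meta-chlorophenyl group and the ring carbon C8. C8 and C4 are the two alkene carbons of a five-membered carbocycle, joined to each other by the double bond C4-C8, and the other three ring atoms are methylene groups. The acyl group on C8 and the methyl carbon C2 on C4 stand on neighbouring ring atoms, and H2 is one of the three hydrogens of that methyl group. Along the chain of atoms C2, C4, C8, C1 and O7, the drawn bonds run single, double, single, double. The bond H2-C2 breaks and the bond H2-O7 forms, and O7 in the product is a hydroxyl oxygen on C1. C2-C4 rises to a double bond and C8-C1 rises to a double bond, while C4-C8 and C1-O7 each drop to a single bond. C2 is now a terminal methylene carbon on C4. Both new carbon-carbon double bonds stand outside the ring, on neighbouring ring atoms. Gas phase, electronic energies, barriers from the reactant at its lowest located minimum; the geometries come from B3LYP-D3(BJ)/def2-SVP. The barrier of this step: 28.4 kcal/mol at B3LYP-D3(BJ)/def2-SVP; 32.0 kcal/mol at ωB97M-V/def2-TZVP; the move, +3.6 kcal/mol. In its class 225 steps are computed alike, median move +2.9 kcal/mol; between +2.1 kcal/mol and +3.7 kcal/mol fall eight of ten moves: this step lies inside that span. Take what B3LYP-D3(BJ)/def2-SVP gives for the barrier of a next step computed alike, add the class's median, and the result estimates the ωB97M-V/def2-TZVP barrier within an allowance of 0.8 kcal/mol: eight of ten or more of the steps counted came within the allowance. Before anything is added, this step's two barriers stand 3.6 kcal/mol apart; once the median is added the distance is 0.7 kcal/mol (the sum: 31.3 kcal/mol): within the allowance. This step is itself among the 225 steps counted.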